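Notes to self on the ring closure of `C[C:7](C)=[C:6](O)[NH:2][N:4]=[CH2:9]` to `C[C:7]1(C)[CH2:9][N:4]=[NH+:2][C-:6]1O`.

What the drawings show. C7 carries two methyl groups and is double-bonded to C6. C6 bears a hydroxyl group and is single-bonded to N2, which holds one hydrogen. N2 is bonded to N4, and N4 is double-bonded to the terminal methylene carbon C9. The chain runs C7, C6, N2, N4, C9, so its two ends are the dimethyl carbon and the methylene carbon.

In the product those ends are joined: C7-C9 forms, the only new bond of the step, and nothing breaks. C6-C7 drops to a single bond. C9-N4 drops to a single bond as well, and N2-N4 rises to a double bond. C7 ends up with four carbon neighbours. The product is drawn with a formal positive charge on N2 and a formal negative charge on C6, which keeps its hydroxyl group. At the saddle point the reacting atoms form a ring of five atoms.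

Bookkeeping: the saddle point and the minima on either side of it were optimised at B3LYP-D3(BJ)/def2-SVP, and each of the other levels is a single point on those structures. Convention for these notes: energies are given in electronic energy at B3LYP-D3(BJ)/def2-SVP in the gas phase, unless something else is named, and a barrier is counted from the minimum at the reactant end of the path.

Questions I want answered. How much does the barrier move when the level changes while the structures stay put? What does the dispersion term do to it?

Shifts come ahead of absolute values. Dispersion term: at B3LYP-D3(BJ)/def2-SVP, in electronic energy, the D3(BJ) dispersion term moves the barrier, counted from the minimum at the reactant end of the path, by 0.7 kcal/mol, which counts as about the same. Next level: in electronic energy in the gas phase, the change from B3LYP-D3(BJ)/def2-SVP to M06-2X/def2-TZVP//B3LYP-D3(BJ)/def2-SVP raises the barrier, counted from the minimum at the reactant end of the path, by 3.7 kcal/mol. And the remaining level: in electronic energy in the gas phase, the change from B3LYP-D3(BJ)/def2-SVP to ωB97M-V/def2-TZVP//B3LYP-D3(BJ)/def2-SVP raises the barrier, counted from the minimum at the reactant end of the path, by 2.4 kcal/mol.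

How high is the barrier itself at each level? For this ring closure, with the saddle point and the minima on both sides kept as optimised at B3LYP-D3(BJ)/def2-SVP, the barrier in electronic energy above the minimum at the reactant end of the path in the gas phase comes to 37.7 kcal/mol at B3LYP-D3(BJ)/def2-SVP, 38.4 kcal/mol at B3LYP/def2-SVP, 41.4 kcal/mol at M06-2X/def2-TZVP and 40.1 kcal/mol at ωB97M-V/def2-TZVP.

Where does the product end of the path lie in energy? At the level of the geometries the calculation finds a 12.1 kcal/mol reaction energy in electronic energy between the minima at the two ends of the path at B3LYP-D3(BJ)/def2-SVP in the gas phase. Leaving the dispersion term out, the closure comes with a 12.8 kcal/mol reaction energy in electronic energy between the minima at the two ends of the path at B3LYP/def2-SVP//B3LYP-D3(BJ)/def2-SVP in the gas phase. The next single points yield a 13.1 kcal/mol reaction energy in electronic energy between the minima at the two ends of the path at M06-2X/def2-TZVP//B3LYP-D3(BJ)/def2-SVP in the gas phase. The remaining set of single points returns an 11.1 kcal/mol reaction energy in electronic energy between the minima at the two ends of the path at ωB97M-V/def2-TZVP//B3LYP-D3(BJ)/def2-SVP in the gas phase.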